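The ring in which the bonds change has five atoms at the saddle point, and naming them takes the drawing: `COC[N:8]=[N+:3]=[N-:9].C/[CH:2]=[CH:4]/C1CCC1>>COC[N:8]1[N:3]=[N:9][C@H:2](C)[C@H:4]1C1CCC1`. The azide supplies the chain N8, N3, N9, with the methoxymethyl group on N8. The alkene supplies C2, which carries the methyl group, and C4, which carries the cyclobutyl ring. Those are the five. What has to happen to them? N8-C4 is a new bond and N9-C2 is a new bond, while N8-N3 drops to a single bond and C4-C2 drops to a single bond. The step drawn here, read from left to right, is a 1,3-dipolar cycloaddition of an azide to an alkene.

Before any height is quoted for this step, its setting has to be known. Unless something else is named, barriers are counted from the separated molecules and given in electronic energy, in the gas phase, at B3LYP-D3(BJ)/def2-SVP. And which structures carry the energies? The saddle point and the minima on both sides were optimised at B3LYP-D3(BJ)/def2-SVP, and every other level here is a single point on those structures. That leaves three other levels to question. Which way does the barrier shift at each of them, and by how much? What height does each then give? Does the reaction energy depend on the level as well?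

Start with the two levels that share a basis set, then keep the second of them and change its basis set. What does the first of the pair do to the number? In electronic energy in the gas phase, the change from B3LYP-D3(BJ)/def2-SVP to M06-2X/6-311+G(d,p)//B3LYP-D3(BJ)/def2-SVP raises the barrier, counted from the separated molecules, by 6.8 kcal/mol. And the second of the pair? In electronic energy in the gas phase, the change from B3LYP-D3(BJ)/def2-SVP to ωB97X-D/6-311+G(d,p)//B3LYP-D3(BJ)/def2-SVP raises the barrier, counted from the separated molecules, by 6.3 kcal/mol. What remains once its basis set is changed? In electronic energy in the gas phase, the change from B3LYP-D3(BJ)/def2-SVP to ωB97X-D/def2-SVP//B3LYP-D3(BJ)/def2-SVP raises the barrier, counted from the separated molecules, by 4.5 kcal/mol.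

A shift is a difference, and the height itself is still open. What stands at each level, in the same order? One set of structures, the saddle point and the minima on both sides as optimised at B3LYP-D3(BJ)/def2-SVP, gives a barrier in electronic energy above the separated molecules in the gas phase of 12.3 kcal/mol at B3LYP-D3(BJ)/def2-SVP, 19.1 kcal/mol at M06-2X/6-311+G(d,p), 18.6 kcal/mol at ωB97X-D/6-311+G(d,p) and 16.8 kcal/mol at ωB97X-D/def2-SVP.

Now the reaction energies, level by level, beginning with the level of the geometry. The calculation arrives there at a -32.1 kcal/mol reaction energy at B3LYP-D3(BJ)/def2-SVP in the gas phase, in electronic energy, between the separate, relaxed molecules of the two sides. Next in the order comes a -36.0 kcal/mol reaction energy at M06-2X/6-311+G(d,p)//B3LYP-D3(BJ)/def2-SVP in the gas phase, in electronic energy, between the separate, relaxed molecules of the two sides. The level after that brings a -36.6 kcal/mol reaction energy at ωB97X-D/6-311+G(d,p)//B3LYP-D3(BJ)/def2-SVP in the gas phase, in electronic energy, between the separate, relaxed molecules of the two sides. The step closes with a -39.8 kcal/mol reaction energy at ωB97X-D/def2-SVP//B3LYP-D3(BJ)/def2-SVP in the gas phase, in electronic energy, between the separate, relaxed molecules of the two sides.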